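`Oc1ccc([C:5]2=[CH:3][CH2:4][CH2:2]2)cc1>>Oc1ccc([C:5]([CH:3]=[CH2:4])=[CH2:2])cc1`

`O=C(C(F)(F)F)[C:5]1=[CH:3][CH2:4][CH2:2]1>>O=C(C(F)(F)F)[C:5]([CH:3]=[CH2:4])=[CH2:2]`

Taken from left to right as drawn, each of the two reactions is an electrocyclic ring opening of a cyclobutene.

The single change between the two structures is the group on C5: the 4-hydroxyphenyl member carries a 4-hydroxyphenyl group there, the trifluoroacetyl member a trifluoroacetyl group. On the left-hand side of each reaction stands a four-membered carbon ring with one double bond. Its ring atoms run in the order C5, C3, C4, C2, with the double bond between C5 and C3 and with C4 and C2 as methylene carbons. On the right-hand side the ring is gone, and an open chain C2, C5, C3, C4 with two double bonds stands in its place, with C2 and C4 as its methylene ends. C4-C2 breaks. C3-C5 drops to a single bond. C4-C3 rises to a double bond, and C5-C2 rises to a double bond. In both members the group stands on C5 on each side of the reaction, directly on an atom whose bonds change. In the 4-hydroxyphenyl member, C5 is bonded to a benzene ring, and the hydroxyl group stands at the para position of that ring, away from the atoms whose bonds change. In the trifluoroacetyl member, the carbonyl carbon stands next to C5, and its oxygen and its trifluoromethyl group lie one bond beyond it.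

The structures of reactants and products were optimised once, at B3LYP-D3(BJ)/def2-SVP, and their harmonic frequencies come from that level too; for both members the reaction energy is taken between the reactant and the product, each at its lowest located minimum, right-hand side less left-hand side; what is compared throughout is the reaction energy at B3LYP-D3(BJ)/def2-SVP in the gas phase; lower means more negative or less positive, and a lower member is named only where the two differ by more than 1.0 kcal/mol; in the zero-point-corrected energy each molecule's electronic energy is raised by the zero-point energy of its harmonic vibrations.

In electronic energy the 4-hydroxyphenyl member shows a reaction energy of -5.8 kcal/mol, the trifluoroacetyl member one of -4.3 kcal/mol; the difference comes to 1.5 kcal/mol, and the lower value belongs to the 4-hydroxyphenyl member.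

The reaction energies in the zero-point-corrected energy are -6.6 kcal/mol (the 4-hydroxyphenyl member) and -5.0 kcal/mol (the trifluoroacetyl member): a difference of 1.6 kcal/mol, and the 4-hydroxyphenyl member lies lower.

Run the trifluoroacetyl member's reaction forwards and the 4-hydroxyphenyl member's backwards, on paper: the energy of that exchange is the trifluoroacetyl member's reaction energy less the 4-hydroxyphenyl member's.

On going from electronic energy to the zero-point-corrected energy the reaction energy of the 4-hydroxyphenyl member shifts by -0.8 kcal/mol, the one of the trifluoroacetyl member by -0.7 kcal/mol; the difference reads +1.5 kcal/mol in electronic energy and +1.6 kcal/mol in the zero-point-corrected energy and so changes by 0.1 kcal/mol.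

The count for this class covers 177 pairs built from 120 reactions: by size, reaction energies shift by 0.8 kcal/mol in the median and differences change by 0.2 kcal/mol; eight in ten differences change by no more than 0.3 kcal/mol; a lower member can be named in electronic energy in 114 pairs: in the zero-point-corrected energy the same member is lower in 111, the other in none, and the call is too close in 3; this pair is one of the pairs counted for the class.

For a pair of the class that was not counted, no correction is applied: the difference in electronic energy is taken over in the zero-point-corrected energy, and eight times out of ten that misses by 0.3 kcal/mol or less; in 111 of the 114 ranked pairs the lower member stays the same; single reaction energies are shifted at least twice as much, 0.8 kcal/mol against 0.2 kcal/mol in the median; the counts compare one setting with the other and give no verdict on the harmonic treatment.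

In this pair the difference changes by 0.1 kcal/mol, within the rule's 0.3 kcal/mol; the 4-hydroxyphenyl member stays the lower member, in electronic energy and in the zero-point-corrected energy.

How often such an estimate holds was counted on some computed cases of the class; for further cases it may hold less often.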